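In the reaction `FC(F)(F)c1cccc(/[CH:8]=[CH:4]\[CH2:7][O:3][CH:6]=[CH2:5])c1>>FC(F)(F)c1cccc([C@@H:8]([CH2:5][CH:6]=[O:3])[CH:4]=[CH2:7])c1`, C8 carries an aryl ring with a trifluoromethyl group in the meta position, and a double bond joins C8 to C4. The aryl ring and C7 stand cis across that double bond. C7 is a methylene group bonded to O3, and O3 carries a vinyl group whose methylene end is C5. In the drawn product, C8 bears the aryl ring, C4 and C5, and C6 has become an aldehyde carbon.

As drawn, from left to right, this step is a Claisen-type [3,3]-sigmatropic rearrangement of an allyl vinyl or allyl aryl ether, sulfide or amine.

C5-C8 forms and O3-C7 breaks in the same step. C6-O3 and C7-C4 each rise to a double bond, while C5-C6 and C4-C8 each drop to a single bond. The reacting atoms form a ring of six atoms, arranged as a boat at the transition state.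

What should these groups do to the step? The forecaster pictured a somewhat polarized transition state with partial positive character at C8. An electron-poor aryl group on C8 should destabilize that polarization slightly. The barrier should then lie a bit above that of an unsubstituted allyl vinyl ether in a boat.

Which bond should move sooner? The forecaster reasoned that O3-C7 would be weak and that loosening it would give an allyl fragment stabilized by the aryl group. The styryl conjugation lost at C8 should favor a transition state with C5-C8 still long. O3-C7 was therefore expected to change before C5-C8.

What shape should the path take? The forecaster judged that turning an ether into an aldehyde would release a moderate amount of energy and that the transition state would be central. It expected a single stage with no intermediate.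

Now the path itself. Here the level is B3LYP-D3(BJ)/def2-SVP in the gas phase, energies are told in electronic energy and a barrier is measured from the minimum at the reactant end of the path, save where something else is named. By bond order is meant the Wiberg bond order in the IAO basis, by charge the IAO charge.

The bonds to watch on the climb are C5-C8 and O3-C7. Once 23% of the stretch of the path in which the bonds change lies behind, the electronic energy at B3LYP-D3(BJ)/def2-SVP in the gas phase has come to 29.6 kcal/mol above the minimum at the reactant end of the path; C5-C8 measures 2.65 Å (bond order 0.11), O3-C7 measures 1.80 Å (0.61).

Where does the transition state lie? The transition state is reached at 41% of the stretch of the path in which the bonds change.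

How high is this saddle point? The calculation assigns it a barrier that comes to 40.5 kcal/mol in electronic energy above the minimum at the reactant end of the path at ωB97M-V/def2-TZVP//B3LYP-D3(BJ)/def2-SVP in the gas phase. The path's own profile has a barrier that comes to 33.5 kcal/mol in electronic energy above the minimum at the reactant end of the path at B3LYP-D3(BJ)/def2-SVP in the gas phase. The blind forecast of 33.0 kcal/mol for the barrier in electronic energy above the minimum at the reactant end of the path at B3LYP-D3(BJ)/def2-SVP in the gas phase came out 0.5 kcal/mol too low, which counts as a hit. As for its position, the blind forecast that the transition state would be central holds: judged by how far the bond changes have come at the transition state, 46% on average (under 40% early, over 60% late), the transition state is central; the per cent of the stretch says where it lies on the way, which is another measure.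

Do O3-C7 and C5-C8 change together or one after the other? O3-C7 reaches half of its change at 32% of the stretch of the path in which the bonds change, and C5-C8 reaches half of its change at 59% of that stretch. The blind forecast that O3-C7 would change before C5-C8 along the path holds: along the path O3-C7 changes before C5-C8.

And how many stages does the path take? The forecast that the path would run in one stage holds: the path has a single stage.

Past the saddle point, C5-C8 and O3-C7 are again the bonds to read. Once 76% of the stretch of the path in which the bonds change lies behind, the electronic energy at B3LYP-D3(BJ)/def2-SVP in the gas phase has come to 21.5 kcal/mol above the minimum at the reactant end of the path; C5-C8 measures 2.03 Å (bond order 0.69), O3-C7 measures 2.36 Å (0.07).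

The point at 76% of that stretch is not the path's end: its energy stands 34.4 kcal/mol above the minimum at the product end of the path. The step has a reaction energy of -12.9 kcal/mol in electronic energy between the minima at the two ends of the path at B3LYP-D3(BJ)/def2-SVP in the gas phase.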